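How far does the barrier of this step move between two kinds of calculation on the same geometries, and what do I allow for on the next step of its class?

Let us start with the step as drawn, and with the groups at its reacting atoms: `[CH-:6]=[NH2+:3].CC(C[CH:1]=O)N(C)C>>CC(C[C:1](=O)[CH2:6][NH2:3])N(C)C`. What is called its class here: steps of two public data sets, computed anew, whose bonds form, break and change in order between the same elements and in the same pattern as this one's.

Two molecules stand on the left. The small one, `[CH-:6]=[NH2+:3]`, has two heavy atoms: C6 carries one hydrogen and a formal negative charge, and it is double-bonded to N3, which carries two hydrogens and a formal positive charge. The other, `CC(C[CH:1]=O)N(C)C`, is an aldehyde. Its reacting carbon, C1, is the aldehyde carbon, and it bears the doubly bonded oxygen, the hydrogen H1 and a methylene group. The next carbon along that chain carries a methyl group and a dimethylamino group. That carbon, its two groups and the oxygen on C1 stand outside the list of bonds that change.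

All the changes lie at C1, C6, H1 and N3. The C6-C1 bond forms and the C6-H1 bond forms, while the C1-H1 bond breaks, so H1 passes from C1 to C6 and C6 comes to stand between C1 and H1. The C6-N3 bond drops to a single bond. At the saddle point, C1, C6 and H1 form a three-membered ring, and the C6-N3 bond lies outside that ring.

What is new in the product, `CC(C[C:1](=O)[CH2:6][NH2:3])N(C)C`, is a ketone with an aminomethyl group: C1 now bears C6 in place of H1, and C6 bears two hydrogens, one of them the former H1, and the neutral amino nitrogen N3.

The geometries come from B3LYP-D3(BJ)/def2-SVP; the barriers, electronic energies in the gas phase, count from the separated molecules. This step's barrier is 11.5 kcal/mol at B3LYP/def2-SVP and 7.2 kcal/mol at B3LYP-D3(BJ)/def2-SVP: it moves by -4.3 kcal/mol. For that change the class's median is -4.5 kcal/mol over 48 steps computed alike; eight of ten lie between -6.2 kcal/mol and -3.6 kcal/mol; this step lies inside that span. For a next step of this class computed alike: add the class's median to the barrier at B3LYP/def2-SVP and allow for 1.7 kcal/mol: in eight of ten or more of these steps the sum lay that near the barrier at B3LYP-D3(BJ)/def2-SVP. On this step itself 11.5 kcal/mol with the median added gives 7.0 kcal/mol, 0.2 kcal/mol from the 7.2 kcal/mol at B3LYP-D3(BJ)/def2-SVP: within that allowance; without the median added the miss is 4.3 kcal/mol; this step is one of the 48 steps counted.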